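`CC(C)(c1cc(F)cc(F)c1)[C:4]#[CH:7].C[S:9][OH:3]`

Which of the bonds C7-H3, C4-S9 and O3-H3 have to be made and which broken in `CC(C)(c1cc(F)cc(F)c1)[C:4]#[CH:7].C[S:9][OH:3]>>CC(C)(c1cc(F)cc(F)c1)[C:4](=[CH2:7])[S@:9](C)=[O:3]`, and what is the reaction energy of this step?

As drawn, from left to right, this step is a syn addition of a sulfenic acid to an alkyne over five centres, giving the vinyl sulfoxide.

One molecule on the left is a terminal alkyne. Its C7 carries one hydrogen, and its C4 stands on a quaternary carbon with two methyl groups and a phenyl ring; that ring has two fluorine atoms, both meta to the side chain. The other molecule on the left is the sulfenic acid, with a methyl group on S9, S9 singly bonded to O3, and O3 bonded to H3. The right side is one molecule, the vinyl sulfoxide. C4-S9 is the new bond between the two molecules, and it stands at the alkyne carbon that carries the quaternary carbon. C7-H3 is the new bond at the terminal carbon, and O3-H3 is lost in the same step. C7-C4 is drawn triple on the left and double on the right. C7 is a methylene end on the product side, with the former H3 beside the hydrogen it already had. The link between S9 and O3 is drawn single on the left and double on the right, and O3 carries no hydrogen on the product side. The sulfur atom S9 has a defined configuration in the product as drawn, a stereocentre that the left side lacks.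

For both reaction energies the reactant side's energy is taken off the product side's: a difference between the separate, relaxed molecules of the two sides; the class is one in which two molecules become one; geometries, harmonic frequencies and energies are all computed at B3LYP-D3(BJ)/def2-SVP in the gas phase. This step's reaction energy: -27.0 kcal/mol in electronic energy, -23.8 kcal/mol with zero-point energy; the correction is +3.2 kcal/mol. Zero-point energy is what vibrations hold even at absolute zero; two molecules end as one, so free motion has turned into further vibrations, and the product side holds more zero-point energy. Class aside, over 22,029 computed steps in which two molecules become one, none larger than 28 non-hydrogen atoms, the median correction is +4.5 kcal/mol, four in five from +3.4 kcal/mol to +5.6 kcal/mol; so a step of no known class is estimated by its electronic reaction energy plus 4.5 kcal/mol, with 1.1 kcal/mol as the margin. That count is mostly of cycloadditions, though, and a whole class of any kind can lie outside its margin. For the 289 steps counted in this class alone the correction has a median of +2.9 kcal/mol and spans +2.7 kcal/mol to +3.1 kcal/mol in four cases of five; the step told here stands over that range. To estimate the reaction energy with zero-point energy of a further step of this class, add 2.9 kcal/mol to its electronic reaction energy and allow 0.2 kcal/mol, that range's farthest reach from its median; the margins told here describe the correction's spread, not the reaction energy's accuracy. For this step the count of molecules alone leads to -22.5 kcal/mol, the calculation to -23.8 kcal/mol: a gap of 1.3 kcal/mol, outside the count's margin of 1.1 kcal/mol. With the class's median instead, -27.0 kcal/mol plus 2.9 kcal/mol makes -24.1 kcal/mol, 0.3 kcal/mol away from the computed -23.8 kcal/mol, outside the class's margin of 0.2 kcal/mol; here the class's rule comes nearer.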